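`O=c1o[c:6](C(F)(F)F)[cH:7][cH:3][cH:5]1.CS[C:9]#[CH:1]>>CS[C:9]1=[CH:1][C@@:6]2(C(F)(F)F)OC(=O)[C@@H:5]1[CH:3]=[CH:7]2`

`C[c:6]1oc(=O)[cH:5][cH:3][cH:7]1.CS[C:9]#[CH:1]>>CS[C:9]1=[CH:1][C@:6]2(C)OC(=O)[C@H:5]1[CH:3]=[CH:7]2`

The two reactions shown share their class: either one, taken from left to right as drawn, is a Diels-Alder reaction of a 2-pyrone with an alkyne.

Single change between the two: the group on C6, trifluoromethyl in the trifluoromethyl member, methyl in the methyl member. Left-hand side of each, two molecules: a pyrone, whose ring of six atoms holds one oxygen with a carbonyl carbon beside it, plus a terminal alkyne carrying a methylthio group. Going round the pyrone from the ring oxygen to the carbonyl carbon, the labels run C6, C7, C3, C5. On the alkyne, C9 has the methylthio group and C1 the hydrogen. Right-hand side of each, one molecule: a bicycle, two bridgehead carbons linked by three bridges of two atoms each. The bridgeheads are C5 and C6; the bridges are C9-C1, C3-C7, and the ring oxygen with the carbonyl carbon. New on the right in both members: two bonds, C5-C9 and C6-C1. No bond is gone outright. As drawn, C9-C1, triple on the left, is a double bond on the right; C3-C7 rises to a double bond; C5-C3 and C7-C6 each drop to a single bond. The changed group stands directly on C6 on both sides, an atom whose bonds change: on the left C6 is the ring carbon beside the oxygen, on the right a bridgehead bonded to C1, C7, the oxygen and the group. C5 lies across the ring from it.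

Only the medium changes; the reaction energies stay electronic and at B3LYP-D3(BJ)/def2-SVP; a difference of 1.0 kcal/mol or less is too close to call; above that, the lower reaction energy is the more negative or less positive one; one definition serves both members: right-hand side less left-hand side, taken between the separate, relaxed molecules of the two sides; reactants and products keep their gas-phase structures, and the solvent model is applied to these in a single-point calculation.

For the reaction energy in the gas phase the calculation returns -42.7 kcal/mol for the trifluoromethyl member and -38.2 kcal/mol for the methyl member; the two differ by 4.5 kcal/mol, with the trifluoromethyl member the lower.

In a conductor-like polarizable continuum model of acetonitrile the reaction energy of the trifluoromethyl member is -40.8 kcal/mol and that of the methyl member -36.4 kcal/mol; the two differ by 4.4 kcal/mol, with the trifluoromethyl member the lower.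

The difference, the methyl member's reaction energy less the trifluoromethyl member's, is what a formal exchange would cost or give: the methyl member's reaction forwards together with the trifluoromethyl member's backwards.

The step from the gas phase to the conductor-like model of acetonitrile changes the reaction energy of the trifluoromethyl member by +1.9 kcal/mol and that of the methyl member by +1.8 kcal/mol; the difference reads +4.5 kcal/mol in the gas phase and +4.4 kcal/mol in the conductor-like model of acetonitrile and so changes by 0.1 kcal/mol.

For 533 pairs from 315 reactions of the class, the median sizes are 2.0 kcal/mol for the shift of a reaction energy and 0.5 kcal/mol for the change of a difference; in eight pairs out of ten the change stays at 0.9 kcal/mol or less; of 414 pairs with a lower member in the gas phase, that member is still the lower in the conductor-like model of acetonitrile in 383, the other one in none, and the call is too close in 31; this pair was itself counted.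

On a further pair from this class, the difference in the gas phase is kept as the estimate in the conductor-like model of acetonitrile, with 0.9 kcal/mol either way covering eight cases out of ten; in 383 of the 414 ranked pairs the lower member stays the same; the 0.5 kcal/mol of a difference compares with 2.0 kcal/mol for a reaction energy on its own: at least double; whether the continuum model is right in itself, these counts do not say.

In this pair the difference changes by 0.1 kcal/mol, within the rule's 0.9 kcal/mol; in the gas phase as in the conductor-like model of acetonitrile, the lower reaction energy belongs to the trifluoromethyl member.

How often such an estimate holds was counted on some computed cases of the class; for further cases it may hold less often.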